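`N[O:6][CH2:8][O:2][CH3:5]`

In the reactant, C8 is a methylene carbon set between two oxygen atoms. O2 carries the methyl carbon C5, and O6 carries an amino group. The reaction as drawn is `N[O:6][CH2:8][O:2][CH3:5]>>[O:2]=[CH2:8].N[O:6][CH3:5]`. Reading across the arrow, C5 starts on O2 and ends on O6, and the amino group stays on O6 throughout. C5-O6 forms, while C5-O2 and C8-O6 break. C8-O2 rises to a double bond. C8 thus keeps its two hydrogens and ends bonded to O2 alone. The two molecules that leave the step are formaldehyde, `[CH2:8]=[O:2]`, and `[CH3:5][O:6]N`, which has the methyl group on the oxygen next to nitrogen. At the transition state the reacting atoms form a ring of four atoms: C5, O2, C8 and O6.

The forecaster reasoned that C8-O6 would be the weakest and most polarized of these bonds. It reasoned that the amino group on O6 would make that end a comparatively good leaving group. It also expected the neighbouring O2 to compensate at C8 as O6 departed. C8-O6 should therefore stretch first, and only then should C5 swing from O2 to O6. The forecaster pictured a path in two stages through one saddle point: an early rupture of C8-O6 and then the methyl migration. It argued that a methyl transfer across four centres would be intrinsically costly. It argued that the preceding heterolysis would be costly as well, and it concluded that the barrier would be high. The transition state should be central, with C5 roughly equidistant from O2 and O6.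

The calculation follows these atoms from the reactant end of the path to the product end. What follows is electronic energy at B3LYP-D3(BJ)/def2-SVP in the gas phase wherever nothing else is named, with each barrier counted from the minimum at the reactant end of the path. Bond orders are Wiberg bond orders in the IAO basis. Along the stretch in which the bonds change, the atoms to look at are C5 with its two oxygen partners and C8 with O6. 25% into the stretch of the path in which the bonds change, the electronic energy at B3LYP-D3(BJ)/def2-SVP in the gas phase stands at 70.7 kcal/mol above the minimum at the reactant end of the path; C5-O6 is 2.10 Å long (bond order 0.24), C5-O2 is 1.98 Å long (0.62), C8-O6 is 1.48 Å long (0.83).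

How high is the saddle point, and where does it lie? The climb comes out as a 75.3 kcal/mol barrier in electronic energy above the minimum at the reactant end of the path at B3LYP-D3(BJ)/def2-SVP in the gas phase. Beside it stands a 78.2 kcal/mol barrier in electronic energy above the minimum at the reactant end of the path at ωB97M-V/def2-TZVP//B3LYP-D3(BJ)/def2-SVP in the gas phase. The blind forecast of 52.0 kcal/mol for the barrier in electronic energy above the minimum at the reactant end of the path at B3LYP-D3(BJ)/def2-SVP in the gas phase came out 23.3 kcal/mol too low. The transition state comes at 37% of the stretch of the path in which the bonds change. Concerning its position, the blind forecast that the transition state would be central holds: judged by how far the bond changes have come, the transition state is central. At the saddle point itself, C5-O2 is further along than C8-O6 at the transition state.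

Do C5-O6, C5-O2 and C8-O6 change together or one after the other? C5-O2 reaches half of its change at 32% of the stretch of the path in which the bonds change; C5-O6 reaches half of its change at 41% of that stretch; C8-O6 reaches half of its change at 54% of that stretch. The guess that C8-O6 would stretch first does not hold: C5-O2 changes ahead of it. The blind forecast that C8-O6 would change before C5-O6 along the path has the numbers leaning against it: they put C5-O6 ahead, though not by enough on every measure for a firm call. For the profile as a whole, the forecast that the path would run in two stages does not hold: the path runs in one stage.

What do C5, O2 and O6 look like on the far side of the saddle point? 51% into the stretch of the path in which the bonds change, the electronic energy at B3LYP-D3(BJ)/def2-SVP in the gas phase stands at 67.8 kcal/mol above the minimum at the reactant end of the path; C5-O6 is 1.84 Å long (bond order 0.66), C5-O2 is 2.24 Å long (0.16), C8-O6 is 1.65 Å long (0.53). The same bonds can be read once more close to the end of the stretch. 98% into that stretch the energy stands at 23.7 kcal/mol; C5-O6 is 1.43 Å long (bond order 0.95), C5-O2 is 2.65 Å long (0.01), C8-O6 is 2.10 Å long (0.14). At 98% of that stretch the path is not yet at its end: the energy there lies 10.9 kcal/mol above the minimum at the product end of the path. The calculation gives a reaction energy in electronic energy between the minima at the two ends of the path at B3LYP-D3(BJ)/def2-SVP in the gas phase that comes to 12.8 kcal/mol.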